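In the step `O=S(=O)(c1ccccc1)[N:9]=[N+:6]=[N-:1].CC(=O)O[CH:8]=[CH2:7]>>CC(=O)O[C@@H:8]1[N:9](S(=O)(=O)c2ccccc2)[N:6]=[N:1][CH2:7]1`, which bonds have to be made and broken, what sits at the reacting atoms, and where does the step stand in its class?

N9-C8 and N1-C7 are the two new bonds, and no bond breaks; N9-N6 drops to a single bond, and C8-C7 drops to a single bond.

As drawn, from left to right, this step is a 1,3-dipolar cycloaddition of an azide to an alkene.

On the left stands benzenesulfonyl azide, `[N-:1]=[N+:6]=[N:9]S(=O)(=O)c1ccccc1`, with its three nitrogens in a chain: N9, N6, N1. N9 is the nitrogen bonded to sulfur, and that sulfur also carries two oxygens and a phenyl ring. As drawn, N6 has a positive formal charge and N1 a negative one. Its partner is vinyl acetate, `[CH2:7]=[CH:8]OC(C)=O`, whose alkene carbons are C8 and C7. C8 carries one hydrogen and the oxygen of the acetate group, while C7 is a methylene end with two hydrogens.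

On the right stands a single uncharged molecule, the triazoline `CC(=O)O[C@H:8]1[CH2:7][N:1]=[N:6][N:9]1S(=O)(=O)c1ccccc1`. Its ring has five atoms, in the order C8, N9, N6, N1, C7, with a double bond between N6 and N1. N9 is now bonded to sulfur, N6 and C8, which places the sulfonyl group on the ring nitrogen next to the carbon with the acetate oxygen. The terminal nitrogen of the azide, N1, is bonded to the methylene carbon C7. C8 has four different neighbours: hydrogen, the acetate oxygen, N9 and C7. It is drawn as a stereocentre with one configuration.

The comparison is of electronic energies in the gas phase; both levels are run on one set of geometries, from B3LYP-D3(BJ)/def2-SVP; by reaction energy is meant the difference between the separate, relaxed molecules of the two sides.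

The reaction energy of this step is -21.3 kcal/mol at B3LYP/def2-SVP, -30.3 kcal/mol at B3LYP-D3(BJ)/def2-SVP; that is a shift of -9.0 kcal/mol.

Within the class, over 636 counted steps, shifts run from -9.2 kcal/mol to -6.0 kcal/mol in eight cases of ten, with a median of -7.5 kcal/mol; this step is among those counted and lies inside that span.

For a further step of this class, take 7.5 kcal/mol off its reaction energy at B3LYP/def2-SVP to estimate the one at B3LYP-D3(BJ)/def2-SVP, allowing 1.7 kcal/mol, as far as that span reaches from the median; the margin tells how well the one level can stand in for the other in this class, not how accurate either is.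

Worked on this step, -21.3 kcal/mol less 7.5 kcal/mol makes -28.8 kcal/mol; at B3LYP-D3(BJ)/def2-SVP the calculation gives -30.3 kcal/mol, 1.5 kcal/mol away, inside the margin.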